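The reactant end of the path is the left side of the step as drawn: `C[C:1](=[S:5])[O:6][c:7]1cccc(-c2ccoc2)c1>>C[C:1]([S:5][c:7]1cccc(-c2ccoc2)c1)=[O:6]`. The step drawn here, read from left to right, is a 1,3 shift of an aryl group from oxygen to sulfur in O-aryl thiono compounds.

On the left, C1 carries a methyl group, a double bond to S5 and a single bond to O6. O6 is the bridge between C1 and C7, and C7 is a carbon of a benzene ring. That ring bears a furan ring in the meta position to C7. S5 has C1 as its only neighbour. On the right, S5 has become the bridge between C1 and C7, and O6 has C1 as its only neighbour. In the reactant, C7 has O6 as its one neighbour outside the benzene ring; in the product that neighbour is S5. The methyl group, the benzene ring and the furan ring appear unchanged on both sides, and both sides are neutral.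

The reacting atoms are thus C7, O6, S5 and C1. Two drawn changes concern C7: C7-S5 forms and C7-O6 breaks. Two more concern C1: O6-C1 rises to a double bond and C1-S5 drops to a single bond. C1 stays bound to both O6 and S5 on both sides, so the aryl group is the part that moves from one heteroatom to the other.

Two conventions serve for what comes next. Throughout, unless something else is named, an energy here is an electronic energy at B3LYP-D3(BJ)/def2-SVP in the gas phase and a barrier is counted from the minimum at the reactant end of the path. In the same way, the bond orders are of Wiberg's kind, in the IAO basis. The path runs in one stage.

How far do S5 and O6 stand from C7 on the way up to the transition state? Once 24% of the stretch of the path in which the bonds change lies behind, the electronic energy at B3LYP-D3(BJ)/def2-SVP in the gas phase has come to 31.1 kcal/mol above the minimum at the reactant end of the path; C7-S5 measures 2.44 Å (bond order 0.20), C7-O6 measures 1.63 Å (0.76).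

Where does the transition state lie? The transition state is reached at 49% of the stretch of the path in which the bonds change. How high does it stand? The calculation gives a barrier of 41.9 kcal/mol at B3LYP-D3(BJ)/def2-SVP in the gas phase, in electronic energy, above the minimum at the reactant end of the path. Beside it stands a barrier of 43.9 kcal/mol at ωB97M-V/def2-TZVP//B3LYP-D3(BJ)/def2-SVP in the gas phase, in electronic energy, above the minimum at the reactant end of the path.

How far have C7-S5 and C7-O6 changed in bond order at the transition state? At the transition state the two forming and breaking bonds stand, on average, at 54% of their change in bond order; under 40% counts as early and over 60% as late, so it is central; the per cent of the stretch measures something else, the place on the way.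

And how far do S5 and O6 stand from C7 beyond the transition state? Once 74% of the stretch of the path in which the bonds change lies behind, the electronic energy at B3LYP-D3(BJ)/def2-SVP in the gas phase has come to 31.6 kcal/mol above the minimum at the reactant end of the path; C7-S5 measures 2.14 Å (bond order 0.84), C7-O6 measures 2.10 Å (0.13). The path goes on beyond the point at 74% of that stretch: the energy there is still 42.3 kcal/mol above the minimum at the product end of the path. The step has a reaction energy of -10.7 kcal/mol at B3LYP-D3(BJ)/def2-SVP in the gas phase, in electronic energy, between the minima at the two ends of the path.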